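`COC(=O)[C:9]#[N+:6][N-:5]C.c1csc([CH:4]=[O:8])c1`

The bonds C9-O8 and N5-C4 have to be made in this step: `COC(=O)[C:9]#[N+:6][N-:5]C.c1csc([CH:4]=[O:8])c1>>COC(=O)[C:9]1=[N:6][N:5](C)[C@H:4](c2cccs2)[O:8]1`. As drawn, from left to right, this step is a 1,3-dipolar cycloaddition of a nitrile imine to a carbonyl group. In the same step, C9-N6 drops to a double bond and O8-C4 drops to a single bond. The first molecule, `COC(=O)[C:9]#[N+:6][N-:5]C`, is the nitrile imine, a chain of the three atoms C9, N6 and N5. A triple bond joins C9 to N6; N6 carries the formal positive charge and N5 the formal negative charge. C9 bears a methyl ester group through the ester's carbonyl carbon, and N5 bears a methyl group. The second molecule, `c1csc([CH:4]=[O:8])c1`, is an aldehyde. Its carbon C4 carries one hydrogen, a double bond to O8 and a thiophene ring, attached at the ring carbon next to sulfur. C9 and N5 are the two ends of the chain, and C4 and O8 are the two atoms of the carbonyl group. The new bonds pair the carbon end C9 with the oxygen O8 and the nitrogen end N5 with the carbon C4. The ester group and the thiophene ring stay on their atoms as substituents. The product, `COC(=O)[C:9]1=[N:6][N:5](C)[C@H:4](c2cccs2)[O:8]1`, is uncharged and contains a new five-membered ring of C9, N6, N5, C4 and O8. In it, C9 bears the ester group, O8 and a double bond to N6; N5 bears its methyl group; and C4, now a stereocentre drawn in one configuration, bears hydrogen, the thiophene ring, N5 and O8. The geometries come from B3LYP-D3(BJ)/def2-SVP; the barriers, electronic energies in the gas phase, count from the separated molecules. At B3LYP-D3(BJ)/def2-SVP this step's barrier is 3.6 kcal/mol, at ωB97M-V/def2-TZVP 8.1 kcal/mol: a move by +4.5 kcal/mol. The class's own record, 35 steps computed alike: a median move of +2.4 kcal/mol, eight of ten from +1.5 kcal/mol to +4.5 kcal/mol: this step lies at the upper edge of that span. Add the class's median to a barrier at B3LYP-D3(BJ)/def2-SVP: in eight of ten or more of these steps the sum lay within 2.1 kcal/mol of the barrier at ωB97M-V/def2-TZVP; on a next step of the class allow for as much. For this step the sum is 6.0 kcal/mol and the barrier at ωB97M-V/def2-TZVP 8.1 kcal/mol: 2.1 kcal/mol apart, within the allowance; without the median added the miss is 4.5 kcal/mol; this step is itself among the 35 steps counted.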